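Which bonds are made and lost in the step `c1coc([Se:8]c2ncco2)n1.C[C:6](=[O:2])[O:4][OH:5]>>c1coc([Se:8](c2ncco2)=[O:5])n1.C[C:6]([OH:2])=[O:4]`, and what reaction energy does it have?

The selenide `c1coc([Se:8]c2ncco2)n1` holds two oxazole rings, each five-membered, with one oxygen and one nitrogen in the ring. Se8 links these rings, and in each ring its bond goes to the carbon that stands between the ring oxygen and the ring nitrogen. The peracid `C[C:6](=[O:2])[O:4][OH:5]` has a methyl group on C6. In that molecule O2 is joined to C6 by a double bond and O4 by a single bond, and the chain runs on from O4 through O5 to H5, with O4-O5 as the peroxide link. As drawn, from left to right, this step is an oxidation of a selenide to the selenoxide by a peracid.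

The product side holds the selenoxide `[O:5]=[Se:8](c1ncco1)c1ncco1` and acetic acid `C[C:6](=[O:4])[OH:2]`. Se8-O5 is a new bond, drawn double, and H5-O2 is the second new bond. O5-O4 breaks, and O5-H5 breaks as well. Of the three oxygens of the peracid, O5 passes to Se8, where it is bonded to selenium alone. O2 and O4 remain on C6 and exchange their roles. C6-O2 drops to a single bond, with the former H5 now on O2, and O4-C6 rises to a double bond. The carbonyl oxygen of the peracid is therefore the hydroxyl oxygen of the acid, and the former peroxide oxygen O4 is its carbonyl oxygen.

Everything here is at B3LYP-D3(BJ)/def2-SVP in the gas phase, the geometries and harmonic frequencies too; both reaction energies are taken between the separate, relaxed molecules of the two sides, the reactant side's energy being taken off the product side's; in this class two molecules become two others. This step has an electronic reaction energy of -13.5 kcal/mol; with zero-point energy it stands at -13.8 kcal/mol: a correction of -0.3 kcal/mol. The correction is a change in zero-point energy, the energy that every vibration keeps even at absolute zero: the product side's less the reactant side's. Over 2,071 computed steps of every class in which two molecules become two others (up to 23 non-hydrogen atoms), around a median of +1.2 kcal/mol, four in five of the corrections lie from -0.2 kcal/mol to +1.8 kcal/mol; a step of an unknown class can go by this: add 1.2 kcal/mol to its electronic reaction energy, give or take 1.4 kcal/mol. A step run backwards has the opposite correction, though, so that estimate holds only for steps like those counted. Set apart as this class, 36 counted steps show a median correction of -0.3 kcal/mol, with -0.5 kcal/mol to -0.1 kcal/mol for four in five; the step told here stands inside that range. Knowing the class sharpens the estimate: take 0.3 kcal/mol off the electronic reaction energy of a further step to reach the one with zero-point energy, margin 0.2 kcal/mol, that range's farthest reach from its median; the margins told here describe the correction's spread, not the reaction energy's accuracy. Here the rule by the count of molecules yields -12.3 kcal/mol and the calculation -13.8 kcal/mol: a gap of 1.5 kcal/mol, outside that rule's margin of 1.4 kcal/mol. The class's rule on this step: -13.5 kcal/mol less 0.3 kcal/mol gives -13.8 kcal/mol, which is the computed value to the tenth; here the class's rule comes nearer.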